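`[CH:2]#[N+:6][CH2-:3].C1CC[C:1](=[O:4])C1>>C1CC[C:1]2(C1)[CH:2]=[N:6][CH2:3][O:4]2`

`CC[C:2]#[N+:6][CH2-:3].C1CC[C:1](=[O:4])C1>>CC[C:2]1=[N:6][CH2:3][O:4][C:1]12CCCC2`

One class holds both reactions shown: taken from left to right as drawn, either one is a 1,3-dipolar cycloaddition of a nitrile ylide to a carbonyl group.

Constant across the hydrogen member and the ethyl member: cyclopentanone on the left, with C1 as its carbonyl carbon and O4 as its oxygen, alongside a nitrile ylide, the chain C2, N6, C3, drawn with a positive charge on N6 and a negative charge on C3. Each left-hand side is two separate molecules. Each right-hand side is one molecule, a spiro compound: a new five-membered ring holding one oxygen and one nitrogen shares a single carbon with the cyclopentane ring. Ring order, for my notes: C1, C2, N6, C3, O4, closing back on C1. New on the right: C2-C1 forms, and C3-O4 forms. Gone: the carbonyl double bond, as C1-O4 drops to a single bond. Also gone: the carbon-nitrogen triple bond, drawn as a double bond on the right, and both formal charges. The one group changed stands on C2: a hydrogen in the hydrogen member, an ethyl group in the ethyl member. It sits directly on an atom whose bonds change, on both sides: on the left, on the triple-bonded carbon of the ylide; on the right, on the ring carbon double-bonded to N6 and bonded to the spiro carbon C1.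

The structures of reactants and products were optimised once, at B3LYP-D3(BJ)/def2-SVP, and their harmonic frequencies come from that level too; a reaction energy is, for both members, the difference between the separate, relaxed molecules of the two sides, left-hand side subtracted from right-hand side; the four reaction energies are computed at B3LYP-D3(BJ)/def2-SVP for the gas phase; a difference of 1.0 kcal/mol or less is too close to call; above that, the lower reaction energy is the more negative or less positive one; each free energy is that of ideal gases at 1 atm and 298.15 K; two molecules end as one in both reactions: translation and rotation are given up for vibration, a loss of entropy that the free energy counts and the electronic energy does not.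

The reaction energies in electronic energy are -50.4 kcal/mol (the hydrogen member) and -52.3 kcal/mol (the ethyl member); the ethyl member's reaction energy is the lower of the two, by 1.9 kcal/mol.

The hydrogen member has a reaction energy of -32.6 kcal/mol in free energy, the ethyl member one of -34.3 kcal/mol; the two differ by 1.7 kcal/mol, with the ethyl member the lower.

The difference, the ethyl member's reaction energy less the hydrogen member's, is itself a reaction energy: that of a formal exchange, the ethyl member's reaction run forwards and the hydrogen member's run backwards.

The step from electronic energy to free energy changes the reaction energy of the hydrogen member by +17.8 kcal/mol and that of the ethyl member by +18.0 kcal/mol; that takes the difference from -1.9 kcal/mol to -1.7 kcal/mol: a change of 0.2 kcal/mol.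

Within the class (35 counted pairs from 33 reactions), this change of the kind of energy shifts a reaction energy by 19.6 kcal/mol and the difference within a pair by 0.6 kcal/mol, median sizes; in eight pairs out of ten the difference changes by at most 0.8 kcal/mol; ranking is possible in electronic energy for 25 pairs: in free energy the ranking comes out the same in 19, opposite in none, too close to call in 6; this pair is part of that count.

For one more pair from the class, estimate the difference in free energy by the one in electronic energy; eight times out of ten the two lie within 0.8 kcal/mol; in 19 of the 25 ranked pairs the lower member stays the same; one reaction energy alone shifts by 19.6 kcal/mol in the median, at least double the 0.6 kcal/mol of a difference; the counts compare one setting with the other and give no verdict on the harmonic treatment.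

This pair: a change of 0.2 kcal/mol in the difference, within the 0.8 kcal/mol that covers eight pairs in ten; the ethyl member stays the lower member, in electronic energy and in free energy.

How often such an estimate holds was counted on some computed cases of the class; for further cases it may hold less often.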